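Student: When somebody quotes the barrier for this hydrogen shift, which number do they mean?

Tutor: Start with the molecule as drawn, `CS[CH2:6]/[CH:8]=[CH:1]\[CH:7]=[CH2:9]`. C6 is a saturated carbon that carries the methylthio group and the hydrogen H6. Next to it stands the double bond C8-C1, and the chain goes on through C7 to the terminal methylene C9. In the product `CS/[CH:6]=[CH:8]\[CH:1]=[CH:7]/[CH3:9]`, the former H6 sits on C9, which has become a methyl group. The bond H6-C6 breaks and the bond H6-C9 forms. C6-C8 rises to a double bond and C8-C1 drops to a single bond. C1-C7 rises to a double bond and C7-C9 drops to a single bond. C6 ends as an alkene carbon bearing sulfur.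

A forecaster who saw only these structures reasoned as follows. It reasoned that moving a hydrogen through a tight cyclic arrangement should cost a good deal. The forecaster thought that the sulfur lone pair would stabilise the character developing at the donor carbon, and that the barrier should therefore lie somewhat below that of an unsubstituted diene. For the reaction energy, the forecaster argued that two internal double bonds and a sulfur conjugated with the diene should favour the product. It expected the two substituents on the inside of the diene to take some of that back.

Now a convention is needed: unless something else is named, an energy here is an electronic energy at ωB97M-V/def2-TZVP on geometries from B3LYP-D3(BJ)/def2-SVP in the gas phase, and a barrier is counted from the reactant at its lowest located minimum. For this saddle point the calculation gives a 39.6 kcal/mol barrier in electronic energy above the reactant at its lowest located minimum at ωB97M-V/def2-TZVP//B3LYP-D3(BJ)/def2-SVP in the gas phase. On the height of the climb, the blind forecast of 33.0 kcal/mol for the barrier in electronic energy above the reactant at its lowest located minimum at ωB97M-V/def2-TZVP//B3LYP-D3(BJ)/def2-SVP in the gas phase was 6.6 kcal/mol too low. The two sides of the step are separated by a reaction energy of -1.9 kcal/mol in electronic energy between the separate, relaxed molecules of the two sides at ωB97M-V/def2-TZVP//B3LYP-D3(BJ)/def2-SVP in the gas phase. The blind forecast of -4.0 kcal/mol for the reaction energy in electronic energy between the separate, relaxed molecules of the two sides at ωB97M-V/def2-TZVP//B3LYP-D3(BJ)/def2-SVP in the gas phase was 2.1 kcal/mol too low.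

The starting point of the count is the next thing to look at. Following the path back from the saddle point leads to a minimum of its own, and from there one finds a 35.9 kcal/mol barrier in electronic energy above the minimum at the reactant end of the path at ωB97M-V/def2-TZVP//B3LYP-D3(BJ)/def2-SVP in the gas phase.

Then comes the level of theory, on unchanged geometries: with the saddle point and the minima on both sides kept as optimised at B3LYP-D3(BJ)/def2-SVP, the barrier in electronic energy above the reactant at its lowest located minimum in the gas phase comes to 35.2 kcal/mol at B3LYP-D3(BJ)/def2-SVP, 37.7 kcal/mol at B3LYP-D3(BJ)/6-31G(d), 39.3 kcal/mol at M06-2X/6-311+G(d,p), 34.7 kcal/mol at PBE0-D3(BJ)/def2-TZVP and 39.6 kcal/mol at ωB97M-V/def2-TZVP. Against the geometry's own level, in electronic energy in the gas phase, the change from B3LYP-D3(BJ)/def2-SVP to B3LYP-D3(BJ)/6-31G(d)//B3LYP-D3(BJ)/def2-SVP raises the barrier, counted from the reactant at its lowest located minimum, by 2.5 kcal/mol. With another functional, in electronic energy in the gas phase, the change from B3LYP-D3(BJ)/def2-SVP to M06-2X/6-311+G(d,p)//B3LYP-D3(BJ)/def2-SVP raises the barrier, counted from the reactant at its lowest located minimum, by 4.1 kcal/mol. Finally, in electronic energy in the gas phase, the change from B3LYP-D3(BJ)/def2-SVP to PBE0-D3(BJ)/def2-TZVP//B3LYP-D3(BJ)/def2-SVP moves the barrier, counted from the reactant at its lowest located minimum, by 0.5 kcal/mol, which counts as about the same.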